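`COC(=O)[C:9]1=[C:7](c2cccc(OC)c2)[O:8][C:2](=[O:6])[C:1]1=[O:10]`

The two bonds to break are O8-C2 and C2-C1, in the reaction as drawn: `COC(=O)[C:9]1=[C:7](c2cccc(OC)c2)[O:8][C:2](=[O:6])[C:1]1=[O:10]>>COC(=O)[C:9]([C:7](c1cccc(OC)c1)=[O:8])=[C:1]=[O:10].[C-:2]#[O+:6]`. As drawn, from left to right, this step is a loss of carbon monoxide from a furan-2,3-dione to an alpha-oxoketene.

What is the molecule on the left? It holds a five-membered ring of four carbons and one oxygen. Going round, the ring runs C1, C2, O8, C7, C9, and C9 closes back onto C1. C1 and C2 are neighbouring carbonyl carbons, bearing O10 and O6.

What sits on the other two ring carbons? C7 bears a phenyl ring with a methoxy group at its meta position. C9 bears a methyl ester group, and C7 and C9 share the ring's carbon-carbon double bond.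

What stands on the right? There are two molecules. The small one is carbon monoxide, made of C2 and O6, drawn with a formal negative charge on C2 and a formal positive charge on O6. The large one is an open chain, the alpha-oxoketene, in which C9 is bonded to the ester carbon, to C7 and to C1. C7 is now a ketone carbon, and C1 is the ketene carbon, bonded to O10.

Which bonds differ between the two sides? The product side holds no bond between atoms that were apart on the reactant side. O8-C2 breaks, and the ring opens there. C2-C1 breaks, and this frees C2 with O6 as a separate molecule. C2-O6 rises to a triple bond. O8-C7 rises to a double bond. C1-C9 rises to a double bond. C9-C7 drops to a single bond.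

Each reaction energy is taken between the separate, relaxed molecules of the two sides; all energies are electronic energies in the gas phase; one set of geometries, optimised at B3LYP-D3(BJ)/def2-SVP, serves both levels. This step's reaction energy reads 20.1 kcal/mol at B3LYP/def2-SVP and 23.2 kcal/mol at B3LYP-D3(BJ)/def2-SVP; the shift is +3.1 kcal/mol. Within the class, over 350 counted steps, the same change of level shifts the reaction energy by +3.0 kcal/mol in the median, by +2.6 kcal/mol to +3.2 kcal/mol in eight of ten; this step is among those counted and lies inside that span. For a further step of this class, the reaction energy at B3LYP-D3(BJ)/def2-SVP is estimated as the one at B3LYP/def2-SVP plus 3.0 kcal/mol, give or take 0.4 kcal/mol, as far as that span reaches from the median; it is the shift's spread that the margin measures: how near either level comes to the true value is another matter. For this step the rule yields 20.1 kcal/mol plus 3.0 kcal/mol, that is 23.1 kcal/mol, where B3LYP-D3(BJ)/def2-SVP gives 23.2 kcal/mol; the difference, 0.1 kcal/mol, is inside the margin. On the same geometries the more reliable ωB97M-V/def2-TZVP gives this step a reaction energy of +13.3 kcal/mol.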